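The groups on and next to the reacting atoms can be read from the drawing: `COc1ccc([N:3]=[N+:4]=[N-:8])cc1.C[C:6]#[C:1]Br>>COc1ccc(-[n:3]2[n:4][n:8][c:1](Br)[c:6]2C)cc1`. The step drawn here, read from left to right, is a 1,3-dipolar cycloaddition of an azide to an alkyne.

The azide is a chain of three nitrogen atoms, N3, N4 and N8, drawn with a positive formal charge on N4 and a negative formal charge on N8. N3 is the end of the chain that carries the aryl group, a benzene ring with a methoxy group para to that nitrogen. N8 is the other end and bears no substituent. In the alkyne, the triple bond C6-C1 has a methyl group on C6 and a bromine atom on C1, and neither of these two carbons bears hydrogen. Two bonds form. N3-C6 joins the aryl-bearing nitrogen to the methyl-bearing carbon, and N8-C1 joins the unsubstituted end of the azide to the bromine-bearing carbon. The new bonds close a five-membered ring, a triazole, made up of N3, N4, N8, C1 and C6. N4-N8, drawn double in the azide, is a ring bond of the product, and C6-C1, drawn triple in the alkyne, is the ring bond between the two adjacent carbons. The product is drawn with no formal charges.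

A barrier is counted from the separated molecules; barriers are told in electronic energy, at B3LYP-D3(BJ)/def2-SVP; the geometries are those optimised in the gas phase, and a solvent model enters by single-point energies on them. This step has a barrier of 15.8 kcal/mol in the gas phase and one of 16.7 kcal/mol in a conductor-like polarizable continuum model of acetonitrile, a shift of +0.9 kcal/mol with the change of medium. In the class as counted, 486 steps, this change of medium moves the barrier by +2.0 kcal/mol in the median; +1.0 kcal/mol to +3.1 kcal/mol covers eight of ten steps; this step, itself counted, lies below that span. Should a further step of the class come up, the barrier in the gas phase plus 2.0 kcal/mol serves as the estimate of the one in the conductor-like model of acetonitrile; the margin on that is 1.1 kcal/mol (so far does the span reach from its median); what the margin covers is the shift's spread among the counted steps, not a model's error; with 1.1 kcal/mol of margin on 2.0 kcal/mol, eight cases of ten share the sign of the shift, while its size runs from +1.0 kcal/mol to +3.1 kcal/mol. Taking this step as the case, 15.8 kcal/mol plus 2.0 kcal/mol is 17.8 kcal/mol, beside 16.7 kcal/mol computed in the conductor-like model of acetonitrile; the gap, 1.1 kcal/mol, lies inside the margin; had nothing been added, only 0.9 kcal/mol would lie between the two: this step is served better without the rule; a step past the span's end nearer the median may still be inside the margin, which goes by the longer side.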